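The forecaster saw the drawn structures, the bonds that change, the level of theory and the medium; it saw no number from any calculation, neither an energy nor a length nor a charge. What it could read is the reaction as drawn: `C[Si](C)(C)O[C:6](=[CH2:9])[O:3][CH2:8]/[CH:1]=[CH:5]/Br>>C[Si](C)(C)O[C:6]([CH2:9][C@@H:5](Br)[CH:1]=[CH2:8])=[O:3]`.

As drawn, from left to right, this step is a Claisen-type [3,3]-sigmatropic rearrangement of an allyl vinyl or allyl aryl ether, sulfide or amine.

In the reactant, C6 carries the silyloxy group, is doubly bonded to the methylene carbon C9 and is singly bonded to O3. O3 is bonded to C8, C8 to C1, and C1 is doubly bonded to C5, which bears the bromine. The atoms C9, C6, O3, C8, C1 and C5 thus make an open chain with C9 and C5 as its ends. C9-C5 forms and O3-C8 breaks. C6-O3 rises to a double bond and C8-C1 rises to a double bond, while C9-C6 drops to a single bond and C1-C5 drops to a single bond. In the product, C6 is the carbonyl carbon of a silyl ester, and C5 holds the bromine next to a terminal double bond. At the transition state the reacting atoms form a ring of six atoms, and they lie roughly as in the boat form of cyclohexane, not as in its chair form.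

The forecaster reasoned that the silyloxy group on C6 would make C9 nucleophilic and ease the shift. It thought the bromine on C5 would raise the barrier slightly. It reasoned that the boat arrangement would add a further penalty relative to the chair. The forecaster concluded that an intrinsic barrier plus this penalty would give its estimate of the climb.

The forecaster pictured the transition state as loose, and the boat form was expected to be looser still. The breaking bond should be clearly stretched from its original length. The forecaster judged the driving force to be strong, since a carbon-oxygen double bond and a new carbon-carbon single bond would replace a carbon-oxygen single bond and a carbon-carbon double bond. It reasoned that such a step should avoid a late transition state. The forecaster expected both bonds to be well under way at the saddle point and concluded that the transition state would be central.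

Now the energies, for which one convention applies: unless the sentence names something else, read every energy as electronic energy at ωB97M-V/def2-TZVP on geometries from B3LYP-D3(BJ)/def2-SVP in the gas phase and every barrier as measured from the minimum at the reactant end of the path. The calculation gives a 27.3 kcal/mol barrier in electronic energy above the minimum at the reactant end of the path at ωB97M-V/def2-TZVP//B3LYP-D3(BJ)/def2-SVP in the gas phase. The blind forecast of 26.0 kcal/mol for the barrier in electronic energy above the minimum at the reactant end of the path at ωB97M-V/def2-TZVP//B3LYP-D3(BJ)/def2-SVP in the gas phase lies 1.3 kcal/mol under the calculated value and counts as a hit. For the step as a whole there is a reaction energy that comes to -35.6 kcal/mol in electronic energy between the minima at the two ends of the path at ωB97M-V/def2-TZVP//B3LYP-D3(BJ)/def2-SVP in the gas phase.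

The geometry comes next. The path closes with C9-C5 at 1.53 Å at the product end of the path, and the optimised saddle point has C9-C5 at 2.50 Å at the transition state. The forecast of 2.35 Å for C9-C5 is 0.15 Å shorter than the calculated value and counts as a hit. For the breaking bond the path opens with O3-C8 at 1.42 Å at the reactant end of the path, and the saddle point has O3-C8 at 1.90 Å at the transition state. The forecast of 1.95 Å for O3-C8 is 0.05 Å longer than the calculated value and counts as a hit.

How far has each bond come at that point? Here charges are IAO charges and bond orders are Wiberg bond orders in the IAO basis, at B3LYP-D3(BJ)/def2-SVP. The saddle point has a C9-C5 bond order of 0.25 at the transition state and an O3-C8 bond order of 0.45. Around the ring it has a C6-O3 bond order of 1.31 and a C8-C1 bond order of 1.35, and beside these stand a C9-C6 bond order of 1.47 and a C1-C5 bond order of 1.54. The oxygen that departs from its carbon shows O3 with a charge of -0.35 e at the reactant end of the path and O3 with a charge of -0.45 e at the transition state. Its former partner shows C8 with a charge of -0.04 e at the reactant end of the path and C8 with a charge of -0.11 e at the transition state.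

Along the path the bonds change in one stage. Along the path C9-C5 lags behind O3-C8, and the saddle point carries a synchronicity of 0.65 at the transition state. In terms of progress, C9-C5 has covered 25% of the way to its product bond order at the transition state, and O3-C8 has covered 52% of the way to its product bond order. On average the two forming and breaking bonds stand at 39% of their change in bond order. The blind forecast that the transition state would be central does not hold: the transition state is early.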